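The reactant `[CH:2]#[C:4][C@H:5]1[CH2:3][NH:1]1` is a three-membered ring made of N1, C3 and C5. N1 carries one hydrogen, C3 is a methylene carbon, and C5 bears one hydrogen and the ethynyl group. In that group C4 is the inner carbon, joined to C5, and C2 is the terminal carbon with its own hydrogen. With labels the molecule reads `[CH:2]#[C:4][C@@H:5]1[NH:1][CH2:3]1`.

The product `[CH:2]1=[C:4]=[CH:5][NH:1][CH2:3]1` is a five-membered ring that runs C2, C4, C5, N1, C3. The methylene carbon C3 is still joined to N1 there, but its other ring neighbour is now C2. So C5-C3 breaks and C2-C3 forms. As drawn, C2-C4 drops to a double bond, and C4 stands between two double bonds inside the ring.

The atoms that take part are C3, C5, C4 and C2. At the transition state the reacting atoms form a ring of four atoms, in which C3 passes from one end of the chain of three carbons to the other.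

Three things are open. Where do C3 and its two partners stand at the points of the path? Where on the path does the transition state lie? How high is the barrier?

Two conventions come in ahead of the numbers. For the bonds, by bond order is meant the Wiberg bond order in the IAO basis, by charge the IAO charge. For the energies, unless something else is named, an energy here is an electronic energy at B3LYP-D3(BJ)/def2-SVP in the gas phase, and a barrier is counted from the minimum at the reactant end of the path.

What is there to look at near the reactant end of the stretch? The distance from C3 to the terminal alkyne carbon, and the ring bond from C3 to C5. In the calculation, 1% into the stretch of the path in which the bonds change, the electronic energy at B3LYP-D3(BJ)/def2-SVP in the gas phase stands at 60.8 kcal/mol above the minimum at the reactant end of the path; C2-C3 is 2.43 Å long (bond order 0.04), C5-C3 is 1.54 Å long (0.85).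

Do the changes come in separate stages? The computed path settles this: along the path the bonds change in one stage.

Where does the top of the path lie? Located on the same scale, the transition state lies at 53% of the stretch of the path in which the bonds change. As for its character, judged by how far the bond changes have come, the transition state is central.

How do the two bonds of C3 progress along the stretch? For the bond that opens the small ring, C5-C3 is half changed at 45% of the stretch of the path in which the bonds change. For the bond that closes the new ring, C2-C3 is half changed at 60% of that stretch.

How high is the top? The path's own level yields a 76.3 kcal/mol barrier in electronic energy above the minimum at the reactant end of the path at B3LYP-D3(BJ)/def2-SVP in the gas phase. A single-point energy on the same geometries gives a 73.9 kcal/mol barrier in electronic energy above the minimum at the reactant end of the path at ωB97M-V/def2-TZVP//B3LYP-D3(BJ)/def2-SVP in the gas phase.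

What remains is the far side of the top. The same two contacts of C3 are the things to look at there, now with the methylene carbon on its way to the terminal carbon. On that side, 75% into the stretch of the path in which the bonds change, the electronic energy at B3LYP-D3(BJ)/def2-SVP in the gas phase stands at 68.7 kcal/mol above the minimum at the reactant end of the path; C2-C3 is 1.78 Å long (bond order 0.74), C5-C3 is 1.92 Å long (0.17).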